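Reactant end of the path. I have two molecules, and I read them atom by atom. The step as drawn is `[CH2:2]=[N+:4]=[N-:1].Fc1cc(F)cc(C[C:7]#[CH:6])c1>>Fc1cc(F)cc(C[C:7]2=[CH:6][CH2:2][N:4]=[N:1]2)c1`. The step drawn here, read from left to right, is a 1,3-dipolar cycloaddition of a diazo compound to an alkyne.

Left side. One molecule is a chain of three heavy atoms: C2, N4, N1. C2 carries two hydrogens and is doubly bonded to N4. N4 is doubly bonded to N1. N4 bears a formal plus charge and N1 a formal minus charge. The other molecule has a triple bond between C6 and C7. C6 carries one hydrogen. C7 carries a methylene group, and that group leads to a benzene ring with two fluorine atoms. At this end C2 has no bond to C6, and N1 has no bond to C7.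

Right side. C2 is bonded to C6. N1 is bonded to C7. I walk the new ring: C7, C6, C2, N4, N1, back to C7. The ring has five members. The product side shows no formal charges.

So two bonds form: C2-C6 and N1-C7. C7 is the carbon with the substituent, and it ends up bonded to N1. C6 is the carbon with the hydrogen, and it ends up bonded to C2. N4 is the middle atom of the chain and gains no new partner. C2-N4 drops to a single bond. C6-C7 goes from a triple bond to a double bond as drawn. N4-N1 is drawn double on both sides. The methylene link and the fluorinated ring are the same on both sides.

I fix my terms now. The level is B3LYP-D3(BJ)/def2-SVP in the gas phase, the energies are given in electronic energy and a barrier is counted from the complex of the two partners, unless something else is named. Charges are IAO charges and bond orders are Wiberg bond orders in the IAO basis.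

The atoms to watch are C2 and C6, then N1 and C7. 26% into the stretch of the path in which the bonds change, the electronic energy at B3LYP-D3(BJ)/def2-SVP in the gas phase stands at 18.6 kcal/mol above the complex of the two partners; C2-C6 is 2.29 Å long (bond order 0.26), N1-C7 is 2.41 Å long (0.19).

Where does the transition state lie? The transition state lies at 29% of the stretch of the path in which the bonds change.

How high is it? The calculation finds an 18.9 kcal/mol barrier above the complex of the two partners, in electronic energy at B3LYP-D3(BJ)/def2-SVP in the gas phase. Beside it stands a 21.1 kcal/mol barrier above the complex of the two partners, in electronic energy at ωB97M-V/def2-TZVP//B3LYP-D3(BJ)/def2-SVP in the gas phase.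

How far have the forming bonds come at the transition state? The two forming bonds have made 25% of their change in bond order at the transition state, on average: by that measure (under 40% early, over 60% late) it is early; where it lies on the way, in per cent of the stretch, is another measure. The path has a single stage.

I stay with C2-C6 and N1-C7. 75% into the stretch of the path in which the bonds change, the electronic energy at B3LYP-D3(BJ)/def2-SVP in the gas phase stands at 18.4 kcal/mol below the complex of the two partners; C2-C6 is 1.63 Å long (bond order 0.94), N1-C7 is 1.92 Å long (0.74). At 75% of that stretch the path is not yet at its end: the energy there lies 32.3 kcal/mol above the minimum at the product end of the path. The calculation gives a reaction energy of -50.7 kcal/mol between the minima at the two ends of the path, in electronic energy at B3LYP-D3(BJ)/def2-SVP in the gas phase.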